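`C[N+:4](=[CH2:8])[CH2-:9].OC[C:1]#[CH:7]`

The ring in which the bonds change holds five atoms, C8, N4 and C9 from one reactant and C7 and C1 from the other, and the reaction as drawn is `C[N+:4](=[CH2:8])[CH2-:9].OC[C:1]#[CH:7]>>C[N:4]1[CH2:8][CH:7]=[C:1](CO)[CH2:9]1`. As drawn, from left to right, this step is a 1,3-dipolar cycloaddition of an azomethine ylide to an alkyne. In `C[N+:4](=[CH2:8])[CH2-:9]` the nitrogen N4 carries a methyl group and a formal positive charge; it is double-bonded to the methylene carbon C8 and single-bonded to C9, a methylene carbon with a formal negative charge. In `OC[C:1]#[CH:7]` a triple bond joins the terminal carbon C7, which bears one hydrogen, to C1, which bears the hydroxymethyl group. Two bonds form, C8-C7 and C9-C1: each links a methylene carbon of the azomethine ylide to a carbon of the alkyne. The drawn product `C[N:4]1[CH2:8][CH:7]=[C:1](CO)[CH2:9]1` is a neutral molecule with a ring of five atoms. N4 keeps its methyl group and C1 its hydroxymethyl group. C8-N4 drops to a single bond. C7-C1 is a double bond in that ring.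

Those changes are now followed along the path from the reactant end. The path has a single stage. By bond order is meant the Wiberg bond order in the IAO basis. What follows is electronic energy at B3LYP-D3(BJ)/def2-SVP in the gas phase, with each barrier counted from the complex of the two partners, wherever nothing else is named. Where does the transition state lie? 19% of the stretch of the path in which the bonds change lies before the transition state. The atoms to look at are C8 with C7 and C9 with C1, the pairs of the two new bonds. 19% of the way along the stretch of the path in which the bonds change, the electronic energy at B3LYP-D3(BJ)/def2-SVP in the gas phase lies 1.3 kcal/mol above the complex of the two partners; C8-C7 measures 2.56 Å (bond order 0.19), C9-C1 measures 2.57 Å (0.17). The saddle point of the calculation carries a barrier of 1.3 kcal/mol in electronic energy above the complex of the two partners at B3LYP-D3(BJ)/def2-SVP in the gas phase. Beside it stands a barrier of 2.1 kcal/mol in electronic energy above the complex of the two partners at ωB97M-V/def2-TZVP//B3LYP-D3(BJ)/def2-SVP in the gas phase.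

How far have the two forming bonds come at the transition state? Early or late is judged here by the bond orders: on average the two forming bonds have come 14% of their way at the transition state (early under 40%, late over 60%), which makes it early; the place on the way, in per cent of the stretch, is a second measure. Which of C8-C7 and C9-C1 has come further there? At the transition state, C8-C7 and C9-C1 are about equally far along. Over the stretch as a whole, do C8-C7 and C9-C1 change together or one after the other? Along the path C8-C7 and C9-C1 change together. At which place on the stretch does each bond reach the midpoint of its change? C8-C7 has made half of its change by 48% of the stretch of the path in which the bonds change, and C9-C1 has made half of its change by 50% of that stretch.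

The bonds to read again are C8-C7 and C9-C1. 96% of the way along the stretch of the path in which the bonds change, the electronic energy at B3LYP-D3(BJ)/def2-SVP in the gas phase lies 65.1 kcal/mol below the complex of the two partners; C8-C7 measures 1.60 Å (bond order 0.97), C9-C1 measures 1.62 Å (0.94). At 96% of that stretch the path is not yet at its end: the energy there lies 16.8 kcal/mol above the minimum at the product end of the path. The step has a -81.9 kcal/mol reaction energy in electronic energy between the minima at the two ends of the path at B3LYP-D3(BJ)/def2-SVP in the gas phase.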